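`CC(=O)/[CH:4]=[N+:9](/C)[O-:6].C[C:1]#[C:3]c1ncco1`

C4-C3 and O6-C1 are the two bonds you have to make in `CC(=O)/[CH:4]=[N+:9](/C)[O-:6].C[C:1]#[C:3]c1ncco1>>CC(=O)[C@@H:4]1[N:9](C)[O:6][C:1](C)=[C:3]1c1ncco1`. As drawn, from left to right, this step is a 1,3-dipolar cycloaddition of a nitrone to an alkyne.

Start with the nitrone. C4 is joined to N9 by a double bond and bears one hydrogen and an acetyl group, which is a carbonyl carbon carrying a methyl group. N9 carries the formal positive charge, a methyl group and O6, and O6 carries the formal negative charge. What about the alkyne? C1 and C3 are the two ends of its triple bond. C1 bears a methyl group. C3 bears an oxazole, a five-membered ring with one nitrogen and one oxygen, attached through the ring carbon that stands between those two atoms. Which ends meet? O6 goes to C1, the end with the methyl group, and C4 goes to C3, the end with the oxazole. And what has to be broken? Nothing has to be broken outright: C4-N9 drops to a single bond, and C3-C1 drops to a double bond. What you get is a new five-membered ring of C4, N9, O6, C1 and C3, with both formal charges gone. C4 is now a stereocentre, and the ring's one double bond lies between C1 and C3.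

Counted from the complex of the two partners: electronic energies, gas phase, geometries from B3LYP-D3(BJ)/def2-SVP throughout. This step's barrier reads 19.7 kcal/mol at M06-2X/def2-TZVP and 18.2 kcal/mol at ωB97M-V/def2-TZVP, a move by -1.5 kcal/mol. The median move among 55 steps of its class computed alike is -1.4 kcal/mol; eight of ten moves range from -2.1 kcal/mol to -1.0 kcal/mol: this step lies inside that span. What carries over to a next step computed alike is the barrier at M06-2X/def2-TZVP plus the class's median, with an allowance of 0.7 kcal/mol, as an estimate of the barrier at ωB97M-V/def2-TZVP: for eight of ten or more of the counted steps the allowance was enough. Left as it stands, this step's 19.7 kcal/mol at M06-2X/def2-TZVP lies 1.5 kcal/mol from its barrier at ωB97M-V/def2-TZVP; with the median added the sum reads 18.3 kcal/mol and misses by 0.1 kcal/mol: within the allowance. The 55 steps counted do not include this step.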